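`N[C:5](N)=[CH2:6].C[CH2:2][CH2:3]O`

Two amino groups sit on C5, one end of the carbon-carbon double bond of the alkene partner, and a hydroxyl group sits on C3 of the alcohol partner, with a methyl group on the neighbouring C2, in `N[C:5](N)=[CH2:6].C[CH2:2][CH2:3]O>>C/[CH:2]=[CH:3]/O.N[CH:5](N)[CH3:6]`. A class means here the same pattern of bonds that form, break or change their order, between the same elements; its members are steps of two public data sets, computed anew.

In the alkene partner, C5 carries both amino groups, and C6 is a methylene end with two hydrogens and no other group. The alcohol partner is an unbranched chain. C3 is its alcohol carbon, holding the hydroxyl group, C2 and two hydrogens, one of them H3. C2 stands in the middle of the chain, holding C3, the terminal methyl group and two hydrogens, one of them H2. Neither molecule bears a charge as drawn, and neither contains a ring.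

Two hydrogens change partners in this one step. H3 moves from C3 to C5: H3-C3 breaks and C5-H3 forms. H2 moves from C2 to C6: H2-C2 breaks and C6-H2 forms. Both hydrogens come from neighbouring carbons of the alcohol, and both end up on the two carbons of the alkene. At the saddle point the reacting atoms form a ring of six atoms: C5, C6, H2, C2, C3 and H3.

In the products, C3-C2 rises to a double bond, with the hydroxyl group on C3 and the methyl group on C2 on opposite sides as drawn; this molecule is an enol. C5-C6 drops to a single bond: C5 now bears the former H3 beside its two amino groups, and C6 is a methyl group.

Counted from the separated molecules: electronic energies, gas phase, geometries from B3LYP-D3(BJ)/def2-SVP throughout. This step's barrier is 56.1 kcal/mol at B3LYP/def2-SVP and 49.8 kcal/mol at B3LYP-D3(BJ)/def2-SVP: it moves by -6.3 kcal/mol. Over 71 steps of the class, computed alike, that change has a median of -5.7 kcal/mol; its middle eight tenths run from -6.9 kcal/mol to -4.7 kcal/mol: this step lies inside that span. The barrier at B3LYP/def2-SVP with the class's median added came within 1.2 kcal/mol of the barrier at B3LYP-D3(BJ)/def2-SVP in eight of ten or more of these steps: allow for as much on a next step of the class. On this step itself 56.1 kcal/mol with the median added gives 50.4 kcal/mol, 0.6 kcal/mol from the 49.8 kcal/mol at B3LYP-D3(BJ)/def2-SVP: within that allowance; without the median added the miss is 6.3 kcal/mol; this step is itself among the 71 steps counted.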